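The forecaster pictured `C[C:2](=[C:7](N)N)/[CH:6]=[C:1](/C)O>>C[C:2]1=[CH:6][C:1](C)(O)[C:7]1(N)N` as an open chain closing onto itself. Start with the drawing. The four carbons C7, C2, C6 and C1 run in a row, with double bonds drawn at C7-C2 and C1-C6. C7 carries two amino groups, C1 carries a hydroxyl and a methyl group, and C2 carries a methyl group. C7-C1 is the new bond, and it closes a four-membered ring. C7-C2 drops to a single bond, C2-C6 rises to a double bond, and C1-C6 drops to a single bond. Nothing leaves and nothing joins, so the product is an isomer of the open chain. Both amino groups stay on C7, and the hydroxyl and methyl groups stay on C1.

The forecaster judged this to be an electrocyclic ring closure. The forecaster argued that such a closure should be costly, because a four-membered ring has to be built and the conjugation along the chain has to be given up. The product should also be less stable than the open chain, so the step would run uphill. The substituents were expected to change that picture only slightly. The forecaster judged both ends of the chain to be electron-rich, with the amino groups on C7 and the hydroxyl group on C1. Two such ends pushed together would get none of the help that a donor and an acceptor might give, so the forecaster expected the barrier to sit only a little under that of a plain diene. The amino groups should soften the double bond at C7 somewhat, which might help a little more. At the top of the climb the forecaster expected the C7-C1 contact to be stretched beyond a normal single bond. The forecaster concluded that an uphill closure should have a late transition state, close to the product in its look.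

Now for the calculation, and one convention comes before any energy: energies are given in electronic energy at ωB97M-V/def2-TZVP//B3LYP-D3(BJ)/def2-SVP in the gas phase, unless something else is named, and a barrier is counted from the minimum at the reactant end of the path. How high is the climb to close this ring? With the saddle point and the minima on both sides kept as optimised at B3LYP-D3(BJ)/def2-SVP, the barrier in electronic energy above the minimum at the reactant end of the path in the gas phase comes to 51.5 kcal/mol at B3LYP-D3(BJ)/def2-SVP, 52.6 kcal/mol at M06-2X/def2-TZVP and 50.8 kcal/mol at ωB97M-V/def2-TZVP. The blind forecast of 38.0 kcal/mol for the barrier in electronic energy above the minimum at the reactant end of the path at ωB97M-V/def2-TZVP//B3LYP-D3(BJ)/def2-SVP in the gas phase lies 12.8 kcal/mol under the calculated value. With the ring shut, the energy account stands at a reaction energy of 10.0 kcal/mol in electronic energy between the minima at the two ends of the path at ωB97M-V/def2-TZVP//B3LYP-D3(BJ)/def2-SVP in the gas phase.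

Next comes the new ring bond, the one a chemist watches. The calculation has C7-C1 measuring 1.60 Å at the product end of the path and C7-C1 measuring 2.23 Å at the transition state. The forecast of 2.15 Å for C7-C1 is 0.08 Å shorter than the calculated value and counts as a hit.

How far have the bonds along the chain come at the top of the climb? For this question, bond orders are Wiberg bond orders in the IAO basis and charges are IAO charges, at B3LYP-D3(BJ)/def2-SVP. The ring bond shows a C7-C1 bond order of 0.38 at the transition state, and C7-C1 has covered 39% of the way to its product bond order. The three other bonds of the chain stand at a C7-C2 bond order of 1.20, a C2-C6 bond order of 1.54 and a C1-C6 bond order of 1.32. Along the path the bonds change in one stage. The blind forecast that the transition state would be late does not hold: this is an early transition state.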